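`CC(C)[C:1](=[O:3])[CH:9]=[C:2]=[O:10].C[CH:6]=[O:7]`

Notes to self on this step. On the acyl side, C1 carries the isopropyl group and a double bond to O3. Its other neighbour is C9, which bears one hydrogen and has a double bond to C2, and C2 has a double bond to O10. On the aldehyde, C6 carries a methyl group and one hydrogen and has a double bond to O7.

As drawn: `CC(C)[C:1](=[O:3])[CH:9]=[C:2]=[O:10].C[CH:6]=[O:7]>>CC(C)[C:1]1=[CH:9][C:2](=[O:10])[O:7][C@@H:6](C)[O:3]1`.

The step drawn here, read from left to right, is a [4+2] cycloaddition of an alpha-oxoketene with a carbonyl compound to a 1,3-dioxin-4-one.

Two bonds form: O3-C6 and C2-O7. C1-C9 rises to a double bond, and C1-O3, C2-C9 and C6-O7 drop to single bonds. The drawn product holds a six-membered ring.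

What would one expect from the structures alone? The forecaster reasoned that C2 would be strongly electrophilic and that O7 would be the most nucleophilic site on the aldehyde. It judged O3 a weak nucleophile. It reasoned that C6 would become a good electrophile only once O7 had started to donate to C2. One would then expect C2-O7 to run ahead of O3-C6, with a short C2-O7 contact and a long O3-C6 contact at the transition state. The forecaster reasoned that in-plane attack at C2 by a neutral oxygen would keep the climb easy. It expected the ring to close in a single stage, and it expected a transition state of central character.

For the energies below, barriers are counted from the complex of the two partners; unless something else is named they are given in electronic energy, in the gas phase, at B3LYP-D3(BJ)/def2-SVP. For the bonds, the charges are IAO charges and the bond orders are of Wiberg's kind, in the IAO basis.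

Along the path, the contacts to watch are O3-C6 and C2-O7. At 25% of the stretch of the path in which the bonds change the electronic energy at B3LYP-D3(BJ)/def2-SVP in the gas phase is 6.6 kcal/mol above the complex of the two partners, with O3-C6 at 2.32 Å (bond order 0.10), C2-O7 at 2.22 Å (0.14).

Where does the transition state lie? The transition state lies at 38% of the stretch of the path in which the bonds change. The blind forecast that the transition state would be central does not hold: the two forming bonds have made 19% of their change in bond order at the transition state, on average: by that measure (under 40% early, over 60% late) it is early; where it lies on the way, in per cent of the stretch, is another measure.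

How high is it? The climb comes out as a 10.1 kcal/mol barrier in electronic energy above the complex of the two partners at ωB97M-V/def2-TZVP//B3LYP-D3(BJ)/def2-SVP in the gas phase. Beside that figure stands a 6.9 kcal/mol barrier in electronic energy above the complex of the two partners at B3LYP-D3(BJ)/def2-SVP in the gas phase. The blind forecast of 11.0 kcal/mol for the barrier in electronic energy above the complex of the two partners at B3LYP-D3(BJ)/def2-SVP in the gas phase was 4.1 kcal/mol too high.

Do the bonds change together or one after the other? Of the two forming bonds, C2-O7 is half changed at 63% of the stretch of the path in which the bonds change, and O3-C6 is half changed at 69% of that stretch. On the sequence, the blind forecast that C2-O7 would change before O3-C6 along the path has the numbers leaning its way: they put C2-O7 ahead, though not by enough on every measure for a firm call. The forecast that the path would run in one stage holds: along the path the bonds change in one stage.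

The bonds to read again are O3-C6 and C2-O7. At 99% of the stretch of the path in which the bonds change the electronic energy at B3LYP-D3(BJ)/def2-SVP in the gas phase is 18.5 kcal/mol below the complex of the two partners, with O3-C6 at 1.49 Å (bond order 0.86), C2-O7 at 1.41 Å (0.93).

At 99% of that stretch the path is not yet at its end: the energy there lies 6.0 kcal/mol above the minimum at the product end of the path. The calculation gives a reaction energy of -24.5 kcal/mol in electronic energy between the minima at the two ends of the path at B3LYP-D3(BJ)/def2-SVP in the gas phase.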